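In `[H]/N=[CH:1]/[C@@H:5](N)[N:4](O)[NH2:8]>>N/[CH:5]=[N:4]\O.[H]/N=[CH:1]/[NH2:8]`, the bond to be made is N8-C1 and the bonds to be broken are C5-C1 and N4-N8. In this step, as in every member of its class, a carbon-nitrogen bond forms, a carbon-carbon bond breaks, a nitrogen-nitrogen bond breaks and a carbon-nitrogen single bond becomes a double bond; the members are steps that start from one molecule, all from a public data set and recomputed here. Membership goes by the changing bonds and by which of them share an atom, not by what else the molecule bears; the largest member has 9 non-hydrogen atoms.

What is the starting molecule? It is one open chain of four reacting atoms, C1, C5, N4 and N8. C1 bears one hydrogen and a double bond to an imine nitrogen, which carries a hydrogen of its own. C5 is a stereocentre: beside C1 and N4 it bears a hydrogen and an amino group. N4 is joined to C5 and N8 and bears a hydroxyl group. N8 is the end of the chain, an amino nitrogen with two hydrogens.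

What do the reacting atoms form at the saddle point? C1, C5, N4 and N8 form a ring of four atoms there.

What is new in the products? The chain has become two molecules. In `[H]/N=[CH:1]/[NH2:8]`, N8-C1 is the new bond, and C1 now bears the imine nitrogen, its hydrogen and N8 as an amino group. In `N/[CH:5]=[N:4]\O`, C5-N4 rises to a double bond, with the hydrogen and the amino group on C5 and the hydroxyl group on N4.

Measured from the minimum at the reactant end of the path, the two barriers share one level, B3LYP-D3(BJ)/def2-SVP in the gas phase, which also gave geometries and harmonic frequencies; in this class one molecule passes through the saddle point. The zero-point energy is the vibrational energy left at absolute zero; the saddle point's share less the starting point's is added to the electronic barrier. This step's barrier goes from 64.7 kcal/mol in electronic energy to 62.8 kcal/mol with zero-point energy: by -1.9 kcal/mol. 55 steps of the class are counted: their median correction is -3.0 kcal/mol, and four of five run from -3.9 kcal/mol to -1.9 kcal/mol; this step's correction lies at the upper end of that range. With only the electronic barrier of a further step in hand: take off 3.0 kcal/mol, keep 1.1 kcal/mol as margin; at least four of five counted steps lay inside. Checked on this step itself: 61.7 kcal/mol from the rule, 62.8 kcal/mol from the calculation, a distance of 1.1 kcal/mol, inside the margin.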